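`COC[C:5](/[CH:9]=[N:6]/C)=[C:8](\C)[CH3:3]`

What is the barrier of the step below, and which number does that word stand for? In the reactant, C5 and C8 are joined by a double bond. C5 carries a methoxymethyl group and the imine carbon C9, while C8 carries a methyl group and a second methyl carbon, C3, which bears H3. N6 is bound to C9 by the imine double bond and carries a methyl group of its own. As drawn, the reaction is `COC[C:5](/[CH:9]=[N:6]/C)=[C:8](\C)[CH3:3]>>COC/[C:5](=[CH:9]/[NH:6]C)[C:8](C)=[CH2:3]`. H3-N6 forms and H3-C3 breaks. C3-C8 rises to a double bond, C8-C5 drops to a single bond, C5-C9 rises to a double bond and C9-N6 drops to a single bond. As drawn, from left to right, this step is a [1,5] sigmatropic shift of hydrogen from a methyl group, cis to the imine carbon and facing the lone pair of nitrogen, to the nitrogen of a 1-azadiene, giving a dienamine.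

The forecaster reasoned that the barrier would be raised by a hydrogen bridging two atoms that are not normally close. It reasoned that the chain would have to leave its most stable extended conformer, and that this would cost energy. Nitrogen at the accepting end was expected to ease the transfer somewhat, because a more electronegative atom with a lone pair would receive the hydrogen. For the overall energy, the forecaster reasoned that an imine should lie below its enamine tautomer. It thought that the amino lone pair would compensate in part by donating into the diene. The less substituted terminal methylene was expected to compare poorly with the tetrasubstituted alkene lost. The forecaster concluded that the step should be endothermic.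

Now the numbers, where unless something else is named, an energy here is an electronic energy at ωB97M-V/def2-TZVP on geometries from B3LYP-D3(BJ)/def2-SVP in the gas phase and a barrier is counted from the reactant at its lowest located minimum. The calculation finds a 29.9 kcal/mol barrier above the reactant at its lowest located minimum, in electronic energy at ωB97M-V/def2-TZVP//B3LYP-D3(BJ)/def2-SVP in the gas phase. The blind forecast of 33.0 kcal/mol for the barrier in electronic energy above the reactant at its lowest located minimum at ωB97M-V/def2-TZVP//B3LYP-D3(BJ)/def2-SVP in the gas phase came out 3.1 kcal/mol too high.

The same saddle point can be quoted in other kinds of energy, taken here one at a time. The first of these is a 27.1 kcal/mol barrier above the reactant at its lowest located minimum, in electronic energy with zero-point energy at ωB97M-V/def2-TZVP//B3LYP-D3(BJ)/def2-SVP in the gas phase. Next in line stands a 26.4 kcal/mol barrier above the reactant at its lowest located minimum, in enthalpy at ωB97M-V/def2-TZVP//B3LYP-D3(BJ)/def2-SVP in the gas phase. The free energy comes to a 28.3 kcal/mol barrier above the reactant at its lowest located minimum, in free energy (harmonic, 1 atm) at ωB97M-V/def2-TZVP//B3LYP-D3(BJ)/def2-SVP in the gas phase. A change of standard state gives a 28.3 kcal/mol barrier above the reactant at its lowest located minimum, in free energy (harmonic, 1 M) at ωB97M-V/def2-TZVP//B3LYP-D3(BJ)/def2-SVP in the gas phase. The treatment of low modes after Grimme gives each vibration an entropy between that of a harmonic oscillator and that of a free rotor, closer to the rotor the softer the vibration, and it leaves zero-point energy and enthalpy harmonic. That treatment yields a 28.0 kcal/mol barrier above the reactant at its lowest located minimum, in free energy (low modes after Grimme, 1 atm) at ωB97M-V/def2-TZVP//B3LYP-D3(BJ)/def2-SVP in the gas phase. With the standard state changed as well, the value is a 28.0 kcal/mol barrier above the reactant at its lowest located minimum, in free energy (low modes after Grimme, 1 M) at ωB97M-V/def2-TZVP//B3LYP-D3(BJ)/def2-SVP in the gas phase.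

That leaves the place where the step leads. The path ends with a reaction energy of 0.3 kcal/mol between the minima at the two ends of the path, in electronic energy at ωB97M-V/def2-TZVP//B3LYP-D3(BJ)/def2-SVP in the gas phase. The geometry level has a reaction energy of 0.1 kcal/mol between the minima at the two ends of the path, in electronic energy at B3LYP-D3(BJ)/def2-SVP in the gas phase. The step shows a reaction energy of 2.3 kcal/mol between the reactant and the product, each at its lowest located minimum, in electronic energy at ωB97M-V/def2-TZVP//B3LYP-D3(BJ)/def2-SVP in the gas phase. The blind forecast of 5.0 kcal/mol for the reaction energy in electronic energy between the reactant and the product, each at its lowest located minimum at ωB97M-V/def2-TZVP//B3LYP-D3(BJ)/def2-SVP in the gas phase came out 2.7 kcal/mol too high.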